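Both paths start from the same ketone, `N#C[C@@H:2]1[C:7](=O)[CH:8]=[C:1]1c1ccccc1`, and both open the same ring. Read it plainly: a four-membered ring running C2, C7, C8, C1. The carbonyl sits at C7, the ring double bond lies between C8 and C1, C1 carries the phenyl group, and C2 carries the cyano group and one hydrogen.

The bond that breaks is C7-C2, between the carbonyl carbon and the carbon with the cyano group. That is the one bond marked as breaking, and once it is gone the ring is an open chain. The rest of the change is a reshuffle that can be read straight off the drawings. C1-C2 rises to a double bond. C7-C8 rises to a double bond. C8-C1 drops to a single bond. The carbonyl carbon C7 now stands at the end of a ketene arm, attached to C1 through C8.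

So the bond changes are the same on both sides of the fork, and the paths have to go by their names. The Z-alkene path is drawn as `N#C[C@@H:2]1[C:7](=O)[CH:8]=[C:1]1c1ccccc1>>N#C/[CH:2]=[C:1](\c1ccccc1)[CH:8]=[C:7]=O`. The E-alkene path is drawn as `N#C[C@@H:2]1[C:7](=O)[CH:8]=[C:1]1c1ccccc1>>N#C/[CH:2]=[C:1](/c1ccccc1)[CH:8]=[C:7]=O`. Compare the two products atom by atom and the same groups turn up on the same carbons: phenyl and the ketene arm on C1, cyano and hydrogen on C2. What separates them is the arrangement of those groups across the double bond C1-C2.

That leaves a handful of plain questions. How high is the barrier to each alkene? Which of the two paths does the calculation favour, and by what gap? How far along its path does each transition state stand? Do the two carbons of the breaking bond carry different charges on the two paths? And how do the two products compare with the ring they came from?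

Before any heights, the ground rules for the energies: the setting, unless another is named: electronic energy, ωB97M-V/def2-TZVP//B3LYP-D3(BJ)/def2-SVP, the gas phase, with a barrier measured from the minimum at the reactant end of the path. Put the two barriers side by side, and from the E-alkene path to the Z-alkene path the barrier in electronic energy above the minimum at the reactant end of the path at ωB97M-V/def2-TZVP//B3LYP-D3(BJ)/def2-SVP in the gas phase goes down by 2.5 kcal/mol, from 24.0 kcal/mol to 21.5 kcal/mol. On those figures, the Z-alkene path is favoured over the E-alkene path, of the paths computed.

Next come the transition states themselves, and one more convention for what is said about them: by bond order is meant the Wiberg bond order in the IAO basis, by charge the IAO charge, at B3LYP-D3(BJ)/def2-SVP. Take the position along each path. Here the Z-alkene transition state is central, whereas the E-alkene transition state is late.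

Then the two ends of the breaking bond, the carbonyl carbon and the cyano-bearing carbon. The two paths are about the same in the charge on C7 and the charge on C2, all at the transition state.

Now for the far end of each path, the open-chain products. The reaction energy in electronic energy between the minima at the two ends of the path at ωB97M-V/def2-TZVP//B3LYP-D3(BJ)/def2-SVP in the gas phase on the Z-alkene path, -1.5 kcal/mol, is higher than that on the E-alkene path, -2.9 kcal/mol.

A final look goes to the barriers from the method behind the geometries themselves. The E-alkene path has a barrier on the E-alkene path of 21.1 kcal/mol in electronic energy above the minimum at the reactant end of the path at B3LYP-D3(BJ)/def2-SVP in the gas phase. Beside it, the Z-alkene path has a barrier on the Z-alkene path of 17.8 kcal/mol in electronic energy above the minimum at the reactant end of the path at B3LYP-D3(BJ)/def2-SVP in the gas phase.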